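The forecaster could see the structures, the bonds that change, the level, the medium and what was asked, and it could see no number of the calculation. You start from the same place. Here is the reaction: `O=[c:7]1[o:1][n:2][c:5](-[c:9]2ccc(C3CCC3)o2)[o:3]1>>O=[C:7]=[O:1].c1c[c:9]([N:2]=[C:5]=[O:3])oc1C1CCC1`.

As drawn, from left to right, this step is a loss of carbon dioxide from a dioxazolone to an isocyanate (the Lossen type).

What can you read off the drawing? The reactant holds a five-membered ring. Walk round it: C7 carries the exocyclic oxygen, O1 links C7 to N2, N2 is bonded to C5, and O3 links C5 back to C7. C5 also carries the furan through C9, and the far side of the furan bears a cyclobutyl group. Which bonds must change? C9-N2 forms, C9-C5 breaks, N2-O1 breaks and C7-O3 breaks. C7 leaves with O1 and its exocyclic oxygen as carbon dioxide, and O1-C7 rises to a double bond. C5, N2 and O3 end up as the isocyanate group on C9, and C5-O3 rises to a double bond.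

What did the forecaster make of this? The forecaster reasoned that the weak nitrogen-oxygen bond gave the ring a large driving force toward two very stable products. The forecaster judged that the furan should be a good migrating group. From those two points the forecaster inferred a figure for the barrier. And the geometry at the top of the climb? The forecaster expected C7-O3 to be clearly stretched but unbroken at the transition state, since the departing fragment would still interact with O3 during the migration. The forecaster expected C9-N2 to be only partly formed, since the furan carbon would still sit closer to C5. The forecaster pictured a central transition state, with the bonds caught in mid-change.

Now turn to the calculation. A word on the energies you are about to meet: unless something else is named, barriers are counted from the reactant at its lowest located minimum and given in electronic energy, in the gas phase, at ωB97M-V/def2-TZVP//B3LYP-D3(BJ)/def2-SVP. How much energy does the whole step give back? The calculation arrives at a reaction energy of -39.2 kcal/mol in electronic energy between the separate, relaxed molecules of the two sides at ωB97M-V/def2-TZVP//B3LYP-D3(BJ)/def2-SVP in the gas phase. And how high is the climb? One set of structures, the saddle point and the minima on both sides as optimised at B3LYP-D3(BJ)/def2-SVP, gives a barrier in electronic energy above the reactant at its lowest located minimum in the gas phase of 40.7 kcal/mol at B3LYP-D3(BJ)/def2-SVP, 39.2 kcal/mol at B3LYP-D3(BJ)/6-31G(d), 41.9 kcal/mol at ωB97X-D/6-311+G(d,p), 48.0 kcal/mol at ωB97X-D/def2-SVP and 44.0 kcal/mol at ωB97M-V/def2-TZVP. The blind forecast of 31.0 kcal/mol for the barrier in electronic energy above the reactant at its lowest located minimum at ωB97M-V/def2-TZVP//B3LYP-D3(BJ)/def2-SVP in the gas phase came out 13.0 kcal/mol too low.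

What does the saddle point look like? The path crosses it along a mode with a single imaginary frequency of 459i cm-1. N2-O1 makes up 42% of the stretching of the four forming and breaking bonds in the imaginary mode, and C7-O3 makes up 35% of the stretching of the four forming and breaking bonds in the imaginary mode. Beside them, C9-N2 makes up 23% of the stretching of the four forming and breaking bonds in the imaginary mode, and C9-C5 makes up 0% of the stretching of the four forming and breaking bonds in the imaginary mode.

Take the ring bond to O3: the calculation has C7-O3 measuring 1.38 Å at the reactant end of the path, and then C7-O3 measuring 1.96 Å at the transition state. The forecast of 1.85 Å for C7-O3 came out 0.11 Å too short, which counts as a hit. What of the ring bond between nitrogen and oxygen? Along the path you meet N2-O1 measuring 1.41 Å at the reactant end of the path, and then N2-O1 measuring 1.95 Å at the transition state. On the furan side you find C9-C5 measuring 1.44 Å at the reactant end of the path, and then C9-C5 measuring 1.49 Å at the transition state. For the new bond, the computed path has C9-N2 measuring 1.37 Å at the product end of the path, and C9-N2 measuring 2.07 Å at the transition state. The forecast of 2.05 Å for C9-N2 came out 0.02 Å too short, which counts as a hit.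

How far has each bond come at that point? The yardstick needs a word: the bond orders are of Wiberg's kind, in the IAO basis and the charges are IAO charges, at B3LYP-D3(BJ)/def2-SVP. N2-O1 stands at 65% of its change in bond order at the transition state, and C7-O3 stands at 69% of its change in bond order. C9-N2 stands at 19% of its change in bond order, and C9-C5 stands at 18% of its change in bond order. The bond order of N2-O1 at the transition state, 0.35, and that of C7-O3, 0.30, are about the same. Look next at the oxygen bonds that the products draw as double: the structure has O1-C7 with a bond order of 1.62 at the transition state and C5-O3 with a bond order of 1.43. And the sequence? Along the path the bonds change in one stage. Along the path C7-O3 and N2-O1 change together, and along the path C7-O3 changes before C9-N2. The four forming and breaking bonds have made 43% of their change in bond order on average at the transition state. The blind forecast that the transition state would be central holds: the transition state is central.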